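Which bonds change when this alpha-oxoketene meets propyne, and how far does the barrier of the step depend on the calculation?

Two bonds have to be made in `Fc1cc(F)cc([C:10]([CH:6]=[C:7]=[O:2])=[O:4])c1.C[C:9]#[CH:8]>>C[c:9]1[o:4][c:10](-c2cc(F)cc(F)c2)[cH:6][c:7](=[O:2])[cH:8]1`: O4-C9 and C7-C8. As drawn, from left to right, this step is a [4+2] cycloaddition of an alpha-oxoketene with an alkyne to a 4H-pyran-4-one. Every other change is a change of bond order between atoms that stay joined.

Start with the alpha-oxoketene, `Fc1cc(F)cc([C:10]([CH:6]=[C:7]=[O:2])=[O:4])c1`. Its reacting chain runs from O2 through C7 and C6 to C10 and on to O4. O2 is double-bonded to C7, C7 is double-bonded to C6, C6 bears one hydrogen and a single bond to C10, and C10 is double-bonded to O4. Beyond that chain, C10 carries a phenyl ring with a fluorine on each of its two meta positions. The partner is `C[C:9]#[CH:8]`, with a triple bond between C8 and C9. C8 is the terminal carbon and bears one hydrogen; C9 bears the methyl group.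

Now the changes. O4, the oxygen of the ketone, takes up the new bond to C9, and C7, the ketene carbon that bears O2, takes up the new bond to C8. O4-C10 drops to a single bond. C10-C6 rises to a double bond. C6-C7 drops to a single bond. C9-C8, triple in the alkyne, becomes a double bond.

The product, `C[c:9]1[cH:8][c:7](=[O:2])[cH:6][c:10](-c2cc(F)cc(F)c2)[o:4]1`, has one new six-membered ring, closed by O4-C9 and C7-C8, with O4 as its ring oxygen. C7 keeps O2 as a carbonyl oxygen outside the ring, C9 keeps its methyl group, C10 keeps the fluorinated phenyl ring, and C6 and C8 each keep their hydrogen.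

On geometries from B3LYP-D3(BJ)/def2-SVP throughout: electronic energies in the gas phase, with barriers from the separated molecules. From B3LYP-D3(BJ)/def2-SVP to B3LYP-D3(BJ)/def2-TZVP this step's barrier goes from 11.7 kcal/mol to 14.9 kcal/mol: by +3.2 kcal/mol. The class's own record, 127 steps computed alike: a median move of +3.4 kcal/mol, eight of ten from +2.9 kcal/mol to +4.1 kcal/mol: this step lies inside that span. In eight of ten or more of these steps the class's median, added to the barrier at B3LYP-D3(BJ)/def2-SVP, gave the barrier at B3LYP-D3(BJ)/def2-TZVP to within 0.7 kcal/mol: on a next step of the class computed alike allow for that much. For this step too the sum came within the allowance: 15.1 kcal/mol, 0.2 kcal/mol from its barrier at B3LYP-D3(BJ)/def2-TZVP; taken as it is, the barrier at B3LYP-D3(BJ)/def2-SVP misses that at B3LYP-D3(BJ)/def2-TZVP by 3.2 kcal/mol; this step is itself among the 127 steps counted.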